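You asked me this: when `O=[C:5]1[NH:1][NH:7][CH2:2]1>>[NH:7]=[CH2:2].O=[C:5]=[NH:1]` runs, how high is the barrier, and what does the transition state look like?

On seeing these structures, the forecaster thought of a four-membered ring splitting into two small molecules. Let us read the drawing together, with nothing but the structures in hand. C5 carries the carbonyl oxygen and is bonded to N1 and to C2. N1 is bonded to N7, and N7 is bonded to C2, which closes the ring. Two ring bonds must break, C2-C5 and N1-N7. The other two stay in place: C2-N7 rises to a double bond in `C=N`, and N1-C5 rises to a double bond in `N=C=O`. That much anyone can read off the drawing.

Here is what the forecaster reasoned from there. The forecaster judged that the two breaking bonds would differ in strength. A nitrogen-nitrogen single bond between two lone pairs should be weak and eager to break. The carbon-carbon bond next to the carbonyl should be normal and comparatively robust. The forecaster pictured a transition state in which N1-N7 would be largely broken, while C2-C5 would be lengthened only modestly. The forecaster guessed a distance for each of these two bonds. A tight small ring should lower the barrier compared with an open-chain fragmentation. Breaking two sigma bonds should still cost energy, and the forecaster guessed a single figure for the barrier. The forecaster concluded that the transition state should be central overall, because one bond would be largely broken and the other would not.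

Now we leave the drawing and open the calculation. One convention comes with it: energies are given in electronic energy at ωB97M-V/def2-TZVP//B3LYP-D3(BJ)/def2-SVP in the gas phase, unless something else is named, and a barrier is counted from the minimum at the reactant end of the path.

How high is the climb, then? The calculation gives a 51.5 kcal/mol barrier in electronic energy above the minimum at the reactant end of the path at ωB97M-V/def2-TZVP//B3LYP-D3(BJ)/def2-SVP in the gas phase. The blind forecast of 38.0 kcal/mol for the barrier in electronic energy above the minimum at the reactant end of the path at ωB97M-V/def2-TZVP//B3LYP-D3(BJ)/def2-SVP in the gas phase came out 13.5 kcal/mol too low. Between the ring and the pair `C=N` and `N=C=O` stands a reaction energy in electronic energy between the minima at the two ends of the path at ωB97M-V/def2-TZVP//B3LYP-D3(BJ)/def2-SVP in the gas phase that comes to -16.2 kcal/mol.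

Next comes the geometry, and we can begin with the nitrogen-nitrogen bond. The ring starts out with N1-N7 at 1.46 Å at the reactant end of the path, and the path takes it to N1-N7 at 2.17 Å at the transition state. The forecast of 2.20 Å for N1-N7 came out 0.03 Å too long, which counts as a hit. Now turn to the carbon-carbon bond of the ring. The path starts with C2-C5 at 1.54 Å at the reactant end of the path and reaches C2-C5 at 1.72 Å at the transition state. On this distance, the forecast of 1.85 Å for C2-C5 came out 0.13 Å too long, which counts as a hit.

Lengths locate the atoms, so let us look at the bonds themselves, and one more convention goes with them: charges are IAO charges and bond orders are Wiberg bond orders in the IAO basis, at B3LYP-D3(BJ)/def2-SVP. For the pair that are breaking, the bond order of N1-N7 at the transition state, 0.37, is smaller than that of C2-C5, 0.60. The two remaining ring bonds carry a C2-N7 bond order of 1.31 at the transition state and an N1-C5 bond order of 1.47.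

You can follow the charges around the ring in the same way, one atom at a time. At N1 the calculation sets a charge of -0.29 e on N1 at the reactant end of the path beside a charge of -0.51 e on N1 at the transition state. Its neighbour N7 has a charge of -0.32 e on N7 at the reactant end of the path beside a charge of -0.24 e on N7 at the transition state. The carbonyl carbon shows a charge of 0.43 e on C5 at the reactant end of the path beside a charge of 0.47 e on C5 at the transition state. The methylene carbon has a charge of -0.21 e on C2 at the reactant end of the path beside a charge of -0.19 e on C2 at the transition state.

How do the changes run along the path? Along the path the bonds change in one stage, and along the path C2-C5 lags behind N1-N7.

That leaves your second question, the look of the transition state, and for this we count how far each breaking bond has come. N1-N7 has made 63% of its change in bond order at the transition state. For the other bond, C2-C5 has made 35% of its change in bond order. The two are linked by a synchronicity of 0.71 at the transition state. On average the two breaking bonds stand at 49% of their change in bond order at the transition state. The blind forecast that the transition state would be central holds: the transition state is central.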